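`C[N+:2](C)(/C=[C-:3]/N)[CH3:7]`

Look at the single change before anything else: one of the groups on N2 is a methyl group in `C[N+:2](C)([CH3:7])/C=[C-:3]/N` and an amino group in `C[N+:2]([CH3:7])(N)/C=[C-:3]/N`. Everything else in the two drawings is the same. Where does the changed group sit? It sits directly on N2, an atom of the reaction itself. In both members the migrating methyl carbon C7 is what moves: the bond C7-N2 breaks and the bond C7-C3 forms, as you can read from `C[N+:2](C)(/C=[C-:3]/N)[CH3:7]>>C[N:2](C)/C=[C:3](/N)[CH3:7]`. As drawn, N2 starts with a formal positive charge and C3 with a formal negative one, and both products are drawn without formal charges.

Here are the questions you can put to this pair. What does the swap on N2 do to the barrier? What does it do to the two bonds of C7 at the transition state? What charge sits on N2 there? Where does each step end?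

You need a convention before any energy is named: the level is ωB97M-V/def2-TZVP//B3LYP-D3(BJ)/def2-SVP in the gas phase and the energies are given in electronic energy, unless something else is named; a barrier is counted from the minimum at the reactant end of the path. With that settled, take the barrier: from the methyl member to the amino member the barrier in electronic energy above the minimum at the reactant end of the path at ωB97M-V/def2-TZVP//B3LYP-D3(BJ)/def2-SVP in the gas phase goes up by 3.3 kcal/mol, from 41.6 kcal/mol to 44.9 kcal/mol.

Now turn to the two transition states, and judge for yourself what you see. A second convention comes in at this point: the bond orders are of Wiberg's kind, in the IAO basis and the charges are IAO charges, at B3LYP-D3(BJ)/def2-SVP. The changed group stands on N2. The bond to ask about at once is C7-N2, and then its partner C7-C3. How far has each come, and what do C3 and C7 carry? In the calculation, the two members are about the same in the share of its change in bond order that C7-C3 has made, the share of its change in bond order that C7-N2 has made, the charge on C3 and the charge on C7, all at the transition state. As for the place of the saddle point on the path, the transition state is central in both members.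

What is left that tells the members apart? Look at the atom that bears the changed group, where the charge on N2 at the transition state of the amino member, 0.04 e, is more positive than that at the transition state of the methyl member, -0.04 e.

And where does each step end? At the product side, the reaction energy in electronic energy between the minima at the two ends of the path at ωB97M-V/def2-TZVP//B3LYP-D3(BJ)/def2-SVP in the gas phase for the methyl member, -61.9 kcal/mol, is lower than that for the amino member, -57.3 kcal/mol.

One more look, this time at the energies from the geometry's own method. The computed result there is a barrier for the methyl member of 34.4 kcal/mol in electronic energy above the minimum at the reactant end of the path at B3LYP-D3(BJ)/def2-SVP in the gas phase. Beside it you can set a barrier for the amino member of 39.2 kcal/mol in electronic energy above the minimum at the reactant end of the path at B3LYP-D3(BJ)/def2-SVP in the gas phase.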